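`CN(C)[C@@H]1[C@@H](C=O)[C@@H:1]2[N:4]=[N:9][C@H:2]1[CH:3]=[N:6]2`

Start with what stands on the drawing. C1 and C2 are the two bridgehead carbons of a bicycle, and each of them carries one hydrogen. Three bridges of two atoms run between them. One bridge is the nitrogen pair N4 and N9, joined by a double bond, with N4 on C1 and N9 on C2. The second is C3 and N6, also joined by a double bond, with C3 on C2 and N6 on C1. The third is a pair of saturated ring carbons. The one next to C2 carries the dimethylamino group, and the one next to C1 carries the formyl group. C3 carries a hydrogen, and N4, N9 and N6 carry no group at all.

Written out, the step is `CN(C)[C@@H]1[C@@H](C=O)[C@@H:1]2[N:4]=[N:9][C@H:2]1[CH:3]=[N:6]2>>CN(C)[C@@H]1[C@@H](C=O)[CH:1]=[N:6][CH:3]=[CH:2]1.[N:9]#[N:4]`. As drawn, from left to right, this step is a retro-Diels-Alder loss of dinitrogen from the bridged adduct of an azine and an alkene or allene.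

Two bonds break, C2-N9 and N4-C1, and N4 and N9 leave as dinitrogen. On the drawn structures, N9-N4 rises to a triple bond, C2-C3 and C1-N6 each rise to a double bond, and N6-C3 drops to a single bond. The ring that stays has six atoms, five carbons and one nitrogen. The two carbons that bear the groups keep their bonds as drawn.

Now for the path itself. What follows is electronic energy at B3LYP-D3(BJ)/def2-SVP in the gas phase, with each barrier counted from the minimum at the reactant end of the path, wherever nothing else is named. The bond orders are of Wiberg's kind, in the IAO basis.

The atoms to look at are C2, N9, N4 and C1. In the calculation, the point at 4% of the stretch of the path in which the bonds change has an electronic energy at B3LYP-D3(BJ)/def2-SVP in the gas phase of 2.3 kcal/mol above the minimum at the reactant end of the path, with 1.60 Å for C2-N9 (bond order 0.86), 1.58 Å for N4-C1 (0.86).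

Where does the transition state lie on this path? The transition state comes at 28% of the stretch of the path in which the bonds change. How high is it? The calculation puts it at a barrier of 9.1 kcal/mol in electronic energy above the minimum at the reactant end of the path at B3LYP-D3(BJ)/def2-SVP in the gas phase. Beside that stands a barrier of 12.7 kcal/mol in electronic energy above the minimum at the reactant end of the path at ωB97M-V/def2-TZVP//B3LYP-D3(BJ)/def2-SVP in the gas phase.

How far have the two breaking bonds come at that saddle point? The two breaking bonds have made 41% of their change in bond order at the transition state, on average: by that measure (under 40% early, over 60% late) it is central; where it lies on the way, in per cent of the stretch, is another measure. Which of the two has come further? At the transition state, C2-N9 and N4-C1 are about equally far along.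

The path runs in one stage. Do C2-N9 and N4-C1 change together or one after the other? Along the path C2-N9 and N4-C1 change together.

Then back to C2, N9, N4 and C1: the point at 48% of the stretch of the path in which the bonds change has an electronic energy at B3LYP-D3(BJ)/def2-SVP in the gas phase of 3.3 kcal/mol above the minimum at the reactant end of the path, with 2.08 Å for C2-N9 (bond order 0.28), 2.01 Å for N4-C1 (0.30).

The point at 48% of that stretch is not the path's end: its energy stands 35.6 kcal/mol above the minimum at the product end of the path. The step has a reaction energy that comes to -32.3 kcal/mol in electronic energy between the minima at the two ends of the path at B3LYP-D3(BJ)/def2-SVP in the gas phase.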